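What changes between the two sides of this step, and at which atoms?

Start with the drawing, `[CH:8]#[CH:6].c1ccc2c(c1)O[B:5]([Cl:3])O2>>c1ccc2c(c1)O[B:5](/[CH:8]=[CH:6]\[Cl:3])O2`, where each reacting carbon carries one hydrogen and the reacting boron carries a chlorine and two oxygens. As drawn, from left to right, this step is a haloboration of an alkyne, boron and the halogen adding to one side over four centres. On the left stand two molecules. One is ethyne, `[CH:8]#[CH:6]`, its carbons C8 and C6 joined by a triple bond. The other, `[Cl:3][B:5]1Oc2ccccc2O1`, is a chloroborane built on catechol. Its boron stands in a five-membered ring with two oxygens and two carbons of a benzene ring. On the right stands one molecule, `[Cl:3]/[CH:6]=[CH:8]\[B:5]1Oc2ccccc2O1`, a vinylborane with chlorine on the vinyl carbon that does not bear boron. Two bonds are new on that side. C8-B5 forms, joining one alkyne carbon to boron. C6-Cl3 forms at the other alkyne carbon. One bond is gone: B5-Cl3 breaks. C8-C6 is a triple bond on the left and a double bond on the right. Across that double bond the drawing places B5 and Cl3 cis to each other, and the hydrogens on C8 and C6 likewise cis to each other.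

The level is B3LYP-D3(BJ)/def2-SVP in the gas phase, for geometries and harmonic frequencies too; both reaction energies are differences between the separate, relaxed molecules of the two sides, product side less reactant side; throughout this class two molecules become one. This step has an electronic reaction energy of -25.0 kcal/mol; with zero-point energy it stands at -21.5 kcal/mol: a correction of +3.5 kcal/mol. Zero-point energy is what vibrations hold even at absolute zero; two molecules end as one, so free motion has turned into further vibrations, and the product side holds more zero-point energy. Over all 22,029 computed steps in which two molecules become one, whatever their class, none larger than 28 non-hydrogen atoms, the correction has a median of +4.5 kcal/mol, and four in five lie between +3.4 kcal/mol and +5.6 kcal/mol; without a class to go by, the estimate is the electronic reaction energy plus 4.5 kcal/mol, give or take 1.1 kcal/mol. That count is mostly of cycloadditions, though, and a whole class of any kind can lie outside its margin. Set apart as this class, 62 counted steps show a median correction of +2.7 kcal/mol, with +2.4 kcal/mol to +3.1 kcal/mol for four in five; the step told here stands over that range. To estimate the reaction energy with zero-point energy of a further step of this class, add 2.7 kcal/mol to its electronic reaction energy and allow 0.4 kcal/mol, that range's farthest reach from its median; both margins are on the correction between the two kinds of energy, neither on the level's own error. On this step the coarser rule gives -20.5 kcal/mol against -21.5 kcal/mol computed: 1.0 kcal/mol apart, inside the coarser rule's margin of 1.1 kcal/mol. Worked with the class's median, -25.0 kcal/mol plus 2.7 kcal/mol comes to -22.3 kcal/mol, 0.8 kcal/mol from the computed -21.5 kcal/mol, outside the class's margin of 0.4 kcal/mol; of the two the class's rule lands nearer.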